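In `C=CC[N+:5](=[CH2:8])[O-:2].C=CC[CH:6]=[CH2:7]>>C=CC[N:5]1[CH2:8][C@H:6](CC=C)[CH2:7][O:2]1`, an allyl group sits on the nitrogen N5 of the left-hand molecule, and that nitrogen carries the formal positive charge, a double bond to the methylene carbon C8 and a single bond to O2, which carries the formal negative charge. In the partner, an allyl group sits on C6, the inner carbon of a terminal double bond, and C7 is the methylene end of that same double bond. The step drawn here, read from left to right, is a 1,3-dipolar cycloaddition of a nitrone to an alkene. The nitrone `C=CC[N+:5](=[CH2:8])[O-:2]` reacts at C8 and O2, its two ends, with N5 between them. The alkene `C=CC[CH:6]=[CH2:7]` carries two terminal double bonds, and the labels place the reaction at C6 and C7. Two bonds form: C8-C6 joins the methylene carbon of the nitrone to the inner alkene carbon, and O2-C7 joins the oxygen to the methylene end of the alkene. C8-N5 drops to a single bond, and C6-C7 drops to a single bond. The product carries neither formal charge; its new ring runs N5, C8, C6, C7, O2, with C6 a stereocentre bearing the allyl group and one hydrogen. The two barriers are taken from the separated molecules; one level serves throughout, B3LYP-D3(BJ)/def2-SVP, for geometries and harmonic frequencies too; free energies are for ideal gases at 1 atm each, 298.15 K; in this class two molecules meet at the saddle point. Zero-point energy, thermal enthalpy and entropy all change on the way up; the first two changes, and minus the temperature times the third, make the electronic barrier a free energy of activation. +14.5 kcal/mol: that is the correction of this step, whose barrier is 8.1 kcal/mol in electronic energy and 22.6 kcal/mol in free energy. +13.6 kcal/mol is the entropy term by itself: where two molecules moved and turned freely, one unit does so at the saddle point, and the rest has become vibration. In the 318 steps counted for this class the median correction is +14.6 kcal/mol, four in five from +13.6 kcal/mol to +15.5 kcal/mol; this step's correction lies inside that range. For a further step of the class: its electronic barrier plus 14.6 kcal/mol, margin 1.0 kcal/mol: enough in at least four of five counted steps. This step's own sum, 22.7 kcal/mol, misses the computed 22.6 kcal/mol by 0.1 kcal/mol: inside the margin.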